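Start with what sits on the diene, as drawn. The methoxy member uses `C=C(C)C(=C)OC` and the fluoro member uses `C=C(C)C(=C)F`, and both meet the same aldehyde, `O=CCF`. With labels, the methoxy case reads `CO[C:3]([C:7](C)=[CH2:1])=[CH2:4].FC[CH:9]=[O:2]>>CO[C:3]1=[C:7](C)[CH2:1][O:2][C@H:9](CF)[CH2:4]1`, and the fluoro case reads `C[C:7](=[CH2:1])[C:3](F)=[CH2:4].FC[CH:9]=[O:2]>>C[C:7]1=[C:3](F)[CH2:4][C@H:9](CF)[O:2][CH2:1]1`. Both dienes carry a methyl group on C7, and the aldehyde carbon C9 carries a fluoromethyl group. The one change is the group on C3: methoxy in one member, fluorine in the other. C3 forms no new bond to the aldehyde, but it stands next to C4, which does. Two bonds form, C4-C9 and C1-O2, and the product is a ring of six atoms holding O2. C3-C7 rises to a double bond, while C4-C3, C7-C1 and C9-O2 each drop to a single bond.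

The forecaster reasoned that the aldehyde would be the electron-poor partner and that the diene would push electron density into C9. A methoxy group on C3 should act as a strong pi donor and should concentrate electron density at C4. Fluorine on C3 would be a much weaker pi donor, and its inductive pull should leave the diene less nucleophilic. The forecaster expected the methoxy member to have the lower barrier; it also guessed a figure for the gap.

Unless something else is named, barriers are counted from the separated molecules and given in electronic energy, in the gas phase, at ωB97M-V/def2-TZVP//B3LYP-D3(BJ)/def2-SVP. On the order of the two members, the blind forecast that the methoxy member would have the lower barrier holds: the barrier in electronic energy above the separated molecules at ωB97M-V/def2-TZVP//B3LYP-D3(BJ)/def2-SVP in the gas phase for the methoxy member, 18.3 kcal/mol, is lower than that for the fluoro member, 21.6 kcal/mol. The blind forecast of 3.5 kcal/mol for the gap by which the methoxy member would lie below the other, both barriers taken in electronic energy above the separated molecules at ωB97M-V/def2-TZVP//B3LYP-D3(BJ)/def2-SVP in the gas phase, came out 0.2 kcal/mol too large, which counts as a hit. Going from the methoxy group to fluorine on C3, the barrier in electronic energy above the separated molecules at ωB97M-V/def2-TZVP//B3LYP-D3(BJ)/def2-SVP in the gas phase of the fluoro member lies 3.3 kcal/mol above that of the methoxy member.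

Now to the transition states. Both are endo, with the reacting atoms in a ring of six. For how far each bond has come, by bond order is meant the Wiberg bond order in the IAO basis, at B3LYP-D3(BJ)/def2-SVP.

The group stands next to C4. The bond to ask about now is C4-C9. The share of its change in bond order that C4-C9 has made at the transition state of the methoxy member, 56%, is larger than that at the transition state of the fluoro member, 49%. At the other end of the diene, the new bond is C1-O2. The share of its change in bond order that C1-O2 has made at the transition state of the methoxy member, 25%, is smaller than that at the transition state of the fluoro member, 32%. Within each member, C4-C9 is further along than C1-O2 at the transition state of the methoxy member, and at the transition state of the fluoro member, C4-C9 is further along than C1-O2. Taking the two forming bonds as a pair, the mean share of their change in bond order that the two forming bonds have made at the transition state of the methoxy member, 41%, and that at the transition state of the fluoro member, 40%, are about the same. On how evenly they change, the synchronicity at the transition state of the methoxy member, 0.63, is smaller than that at the transition state of the fluoro member, 0.78. As for the place on the path, the transition state is central in both members.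

The step ends at the ring products `COC1=C(C)CO[C@H](CF)C1` and `CC1=C(F)C[C@H](CF)OC1`, and the reaction energy in electronic energy between the separate, relaxed molecules of the two sides at ωB97M-V/def2-TZVP//B3LYP-D3(BJ)/def2-SVP in the gas phase for the methoxy member, -26.9 kcal/mol, is higher than that for the fluoro member, -30.3 kcal/mol. At the level used for the geometries, the barrier in electronic energy above the separated molecules at B3LYP-D3(BJ)/def2-SVP in the gas phase for the fluoro member, 15.2 kcal/mol, is higher than that for the methoxy member, 10.7 kcal/mol.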